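Start with the groups, read straight off the drawing: `CC(C)C[C:3](=[CH2:5])[N-:4][N+:9]#[C:6]C>>CC(C)C[C:3]1=[N:4][N:9]=[C:6](C)[CH2:5]1`. C3 carries an isobutyl group, joined through its methylene carbon; the branching carbon with its two methyl groups sits next along that chain. C3 also holds the double bond to C5 and the single bond to N4. C5 is a bare methylene end: two hydrogens, no substituent. C6, at the other end of the reacting atoms, carries a methyl group, and beyond that it has its triple bond to N9. N4 and N9 carry no substituent at all; the drawing puts the minus charge on N4 and the plus charge on N9. So the two carbon ends differ in what they bear: two hydrogens on C5, a methyl group on C6.

As drawn, from left to right, this step is a 1,5-electrocyclisation of an N-vinyl nitrile imine.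

Walk the reactant `[CH2:5]=[C:3](CC(C)C)[N-:4][N+:9]#[C:6]C` atom by atom along the reacting part: C5, C3, N4, N9, C6. That is an open chain, and its two ends are C5 and C6. One bond forms, C6-C5, and that joins the ends; nothing breaks as drawn. The rest is bookkeeping of the lines. C3-C5 drops to a single bond. N4-C3 rises to a double bond. C6-N9 drops to a double bond. N4-N9 is a single line in both drawings, so the drawing alone tells me nothing about that bond.

Now the other side. The product `C[C:6]1=[N:9][N:4]=[C:3](CC(C)C)[CH2:5]1` is a ring of five atoms, with two nitrogens side by side, each of them doubly bonded to a carbon. C5 is the ring's methylene, sitting between C3 and C6. Both formal charges are gone, and the product is drawn neutral. The isobutyl group stays on C3 and the methyl group stays on C6. C5 keeps its two hydrogens, so no hydrogen moves anywhere in this step. One molecule goes in, one molecule comes out, and the two are isomers. The bond to watch along the path is C6-C5, the one that forms.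

How far a bond has come means the share that it has made of its change in Wiberg bond order between the path's two ends; energies are electronic, at B3LYP-D3(BJ)/def2-SVP, in the gas phase, counted from the minimum at the reactant end of the path. The barrier comes to 17.7 kcal/mol, the reaction energy to -38.7 kcal/mol. The saddle point in numbers: C6-C5 2.40 Å (bond order 0.33). 26%: so far the forming bond has come at the saddle point; over 104 steps of the class, computed alike, the median is 26%, and the middle eight tenths run from 25% to 28%: this step lies at that median. Up to a reaction energy of -39.9 kcal/mol, their median, these steps make up the more downhill half, with saddle points at a median of 26%; the other half at 27%: within a point of each other: in this class the two halves do not part; this step is of the less downhill half. Beside two other classes computed alike, from the most downhill on, each with its median reaction energy and the median of how far the bonds have come at its saddle points: this step's own class, 104 steps: -39.9 kcal/mol, 26%; 337 steps of the kind a retro-Diels-Alder loss of dinitrogen from a 3,6-dihydropyridazine to a diene: -31.5 kcal/mol, 39%; 72 steps of the kind a [2,3]-sigmatropic rearrangement of a propargylic sulfenate to an allenyl sulfoxide: +4.1 kcal/mol, 50%. On a next step of this step's class allow for 2 points to either side of the class's median: eight of ten or more of its steps lie within that. With the geometries unchanged, a better level, ωB97M-V/def2-TZVP, gives this step a reaction energy of -49.8 kcal/mol. At ωB97M-V/def2-TZVP the median reaction energy for this step's class would be about -51 kcal/mol in place of -39.9 kcal/mol. At ωB97M-V/def2-TZVP the median reaction energy for the [2,3]-sigmatropic rearrangement of a propargylic sulfenate to an allenyl sulfoxide would be about -4 kcal/mol in place of +4.1 kcal/mol, so over half of the steps counted for it are downhill, not uphill.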